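`C=C[C:7]#[N+:6][O-:2].COC[C:5]#[CH:9]>>C=C[c:7]1[n:6][o:2][c:5](COC)[cH:9]1`

`C=C[C:7]#[N+:6][O-:2].CO[C:5]#[CH:9]>>C=C[c:7]1[n:6][o:2][c:5](OC)[cH:9]1`

One class holds both reactions shown: taken from left to right as drawn, either one is a 1,3-dipolar cycloaddition of a nitrile oxide to an alkyne.

Both the methoxymethyl member, drawn first, and the methoxy member, drawn second, have the same nitrile oxide on the left-hand side: a vinyl group on C7, C7 triple-bonded to N6, N6 bonded to O2, a formal positive charge on N6 and a formal negative charge on O2. Its partner in each member is a terminal alkyne, with C5 triple-bonded to C9 and a hydrogen on C9. The right-hand side in each member is one molecule with a ring of five atoms: O2, N6, C7, C9 and C5. Its new bonds are C7-C9 and O2-C5. C7-N6 and C9-C5, triple bonds on the left-hand side, stand as ring bonds on the right-hand side, and the formal charges on N6 and O2 are gone. Every pair of labelled atoms bonded on the left-hand side stays bonded. The changed group is the one on C5: a methoxymethyl group in the methoxymethyl member, joined through its methylene carbon, and a methoxy group in the methoxy member, joined through its oxygen. On each side of both reactions this group sits directly on C5, an atom of the new O2-C5 bond.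

A reaction energy is, for both members, the difference between the separate, relaxed molecules of the two sides, left-hand side subtracted from right-hand side; the four numbers rest on the structures optimised in the gas phase; a difference of 1.0 kcal/mol or less is too close to call; above that, the lower reaction energy is the more negative or less positive one; neither the kind of energy nor the level changes: each number is an electronic reaction energy at B3LYP-D3(BJ)/def2-SVP.

Taken in the gas phase, the reaction energy is -82.6 kcal/mol in the methoxymethyl member's case and -90.2 kcal/mol in the methoxy member's; the methoxy member's reaction energy is the lower of the two, by 7.6 kcal/mol.

In a conductor-like polarizable continuum model of toluene, -81.7 kcal/mol is computed as the reaction energy of the methoxymethyl member, -89.1 kcal/mol as that of the methoxy member; the difference comes to 7.4 kcal/mol, and the lower value belongs to the methoxy member.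

The methoxy member's reaction energy less the methoxymethyl member's equals the energy of an exchange on paper, in which the methoxy member's reaction runs forwards and the methoxymethyl member's backwards.

The methoxymethyl member's reaction energy shifts by +0.9 kcal/mol between the gas phase and the conductor-like model of toluene; the methoxy member's shifts by +1.1 kcal/mol; the difference reads -7.6 kcal/mol in the gas phase and -7.4 kcal/mol in the conductor-like model of toluene and so changes by 0.2 kcal/mol.

For 101 pairs from 82 reactions of the class, this change of medium shifts a reaction energy by 1.2 kcal/mol and the difference within a pair by 0.2 kcal/mol, median sizes; in eight pairs out of ten the difference changes by at most 0.5 kcal/mol; a lower member is named in the gas phase in 61 pairs; in the conductor-like model of toluene that member stays lower in 58, gives way in none, and the call is too close in 3; this pair is part of that count.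

On a further pair from this class, take the difference as it stands in the gas phase and use that value in the conductor-like model of toluene: eight pairs out of ten stay within 0.5 kcal/mol; the lower member stays the lower in 58 of 61 pairs that can be ranked; one reaction energy alone shifts by 1.2 kcal/mol in the median, at least double the 0.2 kcal/mol of a difference; the counts compare one setting with the other and give no verdict on the continuum model.

For this pair the rule is off by 0.2 kcal/mol, a miss within the 0.5 kcal/mol that covers eight pairs in ten; the methoxy member stays the lower member, in the gas phase and in the conductor-like model of toluene.

How often such an estimate holds was counted on some computed cases of the class; for further cases it may hold less often.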